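What can I read off the structures of this boron enolate and this aldehyde, and how far does that take me toward the numbers?

Begin with the groups that sit on the reacting atoms in this step: `C[B:6](C)[O:5][CH:4]=[CH2:2].Fc1cccc([CH:1]=[O:3])c1>>C[B:6](C)[O:3][C@H:1](c1cccc(F)c1)[CH2:2][CH:4]=[O:5]`.

As drawn, from left to right, this step is an aldol addition of a boron enolate to an aldehyde over a ring of six in which boron passes from the enolate's oxygen to the aldehyde's.

The enolate, `[CH2:2]=[CH:4][O:5][B:6](C)C`, has a vinyl group joined through O5 to B6, and B6 bears two methyl groups. Its carbon-carbon double bond runs from C4, the carbon on O5, to C2, a methylene end. The aldehyde is `[O:3]=[CH:1]c1cccc(F)c1`. Its aldehyde carbon is C1, double-bonded to O3. The benzene ring on C1 carries a fluorine atom in the meta position.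

On the right stands one molecule, `C[B:6](C)[O:3][C@@H:1]([CH2:2][CH:4]=[O:5])c1cccc(F)c1`. C2-C1 forms between the methylene end of the enolate and the aldehyde carbon. B6-O3 forms between boron and the oxygen of the aldehyde. O5-B6 breaks. C4-O5 rises to a double bond, C2-C4 drops to a single bond, and O3-C1 drops to a single bond. The ring of six in this step runs through C1, C2, C4, O5, B6 and O3. In the product, C4 and O5 make up an aldehyde group, and C2 is a methylene carbon between C1 and C4. C1 is a stereocentre, drawn with one configuration.

Energies, geometries and harmonic frequencies alike come from B3LYP-D3(BJ)/def2-SVP, gas phase; throughout this class two molecules become one; both reaction energies are differences between the separate, relaxed molecules of the two sides, product side less reactant side.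

The electronic reaction energy of this step, -24.6 kcal/mol, becomes -21.9 kcal/mol with zero-point energy: the correction amounts to +2.7 kcal/mol.

Joining two molecules into one turns part of their free motion into vibrations; each vibration holds zero-point energy even at absolute zero, and the product side carries more of that energy: the surplus is the correction.

Leaving the class aside and counting all 30,156 computed steps in which two molecules become one, none larger than 28 non-hydrogen atoms, the corrections have their median at +4.5 kcal/mol; +3.4 kcal/mol to +5.6 kcal/mol holds four in five; where no class is known, the rule by the count of molecules serves: add 4.5 kcal/mol to the electronic reaction energy and keep a margin of 1.1 kcal/mol. That margin comes from the classes counted, most of them cycloadditions, and holds less often outside them.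

In this class by itself 70 steps are counted: a median correction of +4.2 kcal/mol, with four in five from +3.3 kcal/mol to +4.8 kcal/mol; the step told here stands under that range.

To estimate the reaction energy with zero-point energy of a further step of this class, add 4.2 kcal/mol to its electronic reaction energy and allow a margin of 0.9 kcal/mol (how far that range reaches from its median: at least four in five of the counted steps stay within that margin); the margins told here describe the correction's spread, not the reaction energy's accuracy.

Worked on this step, the rule by the count of molecules gives -20.1 kcal/mol; the calculation has -21.9 kcal/mol; the two lie 1.8 kcal/mol apart, outside the count's margin of 1.1 kcal/mol.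

With the class known, -24.6 kcal/mol plus 4.2 kcal/mol comes to -20.4 kcal/mol, which leaves 1.5 kcal/mol to the computed -21.9 kcal/mol, outside the class's margin of 0.9 kcal/mol; here the class's rule comes nearer.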